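When the four-membered ring of this furan-bearing cyclobutenone opens, does it matter which alkene comes out?

How far apart do the two barriers stand, the one toward the E-alkene and the one toward the Z-alkene? To answer that patiently, we start with the drawings, and we leave every energy aside for now. The path toward the E-alkene is `C[C:3]1=[CH:2][C:4](=O)[C@@:6]1(C)c1ccco1>>C/[C:3]([CH:2]=[C:4]=O)=[C:6](/C)c1ccco1`, and the path toward the Z-alkene is `C[C:3]1=[CH:2][C:4](=O)[C@:6]1(C)c1ccco1>>C/[C:3]([CH:2]=[C:4]=O)=[C:6](\C)c1ccco1`.

Walk round the ring by its labels. C3 carries a methyl group and is double-bonded to C2. C2 carries one hydrogen and is joined to the carbonyl carbon C4. C4 is joined to C6, and C6 is joined back to C3. That makes a ring of four carbons. C6 also carries a methyl group and the furan ring, and the two drawings show C6 with opposite handedness. The two drawn cyclobutenones are mirror images, and either enantiomer can take either path.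

Now read across the arrow. C4-C6 breaks. C3-C6 rises to a double bond. C2-C3 drops to a single bond. C4-C2 rises to a double bond. C4 keeps its oxygen and ends as the middle carbon of a ketene. The furan ring is drawn alike on both sides.

Both paths change the same bonds, so the drawn bonds give no fork. The fork lies in the name of the alkene. The new double bond C3-C6 can carry its groups in two ways: `C/C(C=C=O)=C(/C)c1ccco1` is the E-alkene, and `C/C(C=C=O)=C(\C)c1ccco1` is the Z-alkene.

What stays open? How high is the barrier on each path? How far has each ring opened at its transition state? Do the two transition states differ in the charges on the atoms of the breaking bond? And do the two ends of the paths differ?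

Unless the sentence names something else, read every energy as electronic energy at ωB97M-V/def2-TZVP on geometries from B3LYP-D3(BJ)/def2-SVP in the gas phase and every barrier as measured from the minimum at the reactant end of the path.

Each path runs from its ring to a saddle point on the way to its ketene, and that saddle point gives the path its barrier. In the calculation, going from the Z-alkene path to the E-alkene path lowers the barrier in electronic energy above the minimum at the reactant end of the path at ωB97M-V/def2-TZVP//B3LYP-D3(BJ)/def2-SVP in the gas phase by 2.3 kcal/mol, from 30.4 kcal/mol to 28.1 kcal/mol. At this fork, the E-alkene path is favoured over the Z-alkene path, of the paths computed.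

Now look inside the two saddle points. By bond order is meant the Wiberg bond order in the IAO basis, by charge the IAO charge, at B3LYP-D3(BJ)/def2-SVP.

How far along has the ring opening come on each path? The transition state is late in both paths.

Do C4 and C6 carry different charges on the two paths? The optimised structures answer plainly: the two paths are about the same in the charge on C4 and the charge on C6, all at the transition state.

And what about the two ketenes, set against their rings? The reaction energy in electronic energy between the minima at the two ends of the path at ωB97M-V/def2-TZVP//B3LYP-D3(BJ)/def2-SVP in the gas phase on the Z-alkene path, 3.7 kcal/mol, and that on the E-alkene path, 3.1 kcal/mol, are about the same.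

One further pair of numbers lets you see how the barriers look with the method behind the geometries. The E-alkene path has a barrier on the E-alkene path of 22.7 kcal/mol in electronic energy above the minimum at the reactant end of the path at B3LYP-D3(BJ)/def2-SVP in the gas phase. The Z-alkene path has a barrier on the Z-alkene path of 25.9 kcal/mol in electronic energy above the minimum at the reactant end of the path at B3LYP-D3(BJ)/def2-SVP in the gas phase.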